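Look first at what is drawn. You have two azides, `C[Si](C)(C)[N:1]=[N+:9]=[N-:5]` and `C[N:1]=[N+:9]=[N-:5]`, each meeting the same acrylamide, `[CH2:8]=[CH:6]C(N)=O`. On N1 one azide carries a trimethylsilyl group and the other a methyl group, and that is the one change. Where does this group sit? Directly on a reacting atom: N1 closes onto C8, the methylene end of the alkene, while N5 at the far end of the azide closes onto C6, the carbon that bears the amide group. The new bonds are N1-C8 and N5-C6, and the reacting atoms make a ring of five atoms.

What would you expect from these structures alone? The forecaster reasoned that electropositive silicon would push electron density into the azide. It reasoned that this should make the azide a better partner for the electron-poor acrylamide. The forecaster argued that the methyls of the silyl group would sit well back from C8. The forecaster concluded that the trimethylsilyl member should have the lower barrier. The forecaster guessed a size for the gap as well.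

The level is ωB97M-V/def2-TZVP//B3LYP-D3(BJ)/def2-SVP in the gas phase and the energies are given in electronic energy, unless something else is named; a barrier is counted from the separated molecules. The blind forecast that the trimethylsilyl member would have the lower barrier does not hold: the barrier in electronic energy above the separated molecules at ωB97M-V/def2-TZVP//B3LYP-D3(BJ)/def2-SVP in the gas phase for the methyl member, 14.2 kcal/mol, is lower than that for the trimethylsilyl member, 16.8 kcal/mol. As to the size of the gap, the blind forecast of 1.5 kcal/mol for the gap by which the trimethylsilyl member would lie below the other, both barriers taken in electronic energy above the separated molecules at ωB97M-V/def2-TZVP//B3LYP-D3(BJ)/def2-SVP in the gas phase, came out 4.1 kcal/mol too large. Counted member against member, the barrier in electronic energy above the separated molecules at ωB97M-V/def2-TZVP//B3LYP-D3(BJ)/def2-SVP in the gas phase of the trimethylsilyl member lies 2.6 kcal/mol above that of the methyl member.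

Now open the two transition states. Which bond do you ask about? Take N1-C8, the one that forms on the atom carrying the changed group. By bond order is meant the Wiberg bond order in the IAO basis, at B3LYP-D3(BJ)/def2-SVP. The share of its change in bond order that N1-C8 has made at the transition state of the trimethylsilyl member, 45%, is larger than that at the transition state of the methyl member, 39%. Then cross to the other end of the azide, to N5-C6. N5-C6 has covered 30% of the way to its product bond order at the transition state of the methyl member, and N5-C6 has covered 35% of the way to its product bond order at the transition state of the trimethylsilyl member.

What of the forming bonds as a pair? On average the two forming bonds stand at 35% of their change in bond order at the transition state of the methyl member, and on average the two forming bonds stand at 40% of their change in bond order at the transition state of the trimethylsilyl member. Where does each member stand on its path? The transition state of the methyl member is early, and the transition state of the trimethylsilyl member is central. How evenly do the two forming bonds change? The synchronicity at the transition state of the methyl member, 0.87, and that at the transition state of the trimethylsilyl member, 0.88, are about the same.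

Where does the step end? The reaction energy in electronic energy between the separate, relaxed molecules of the two sides at ωB97M-V/def2-TZVP//B3LYP-D3(BJ)/def2-SVP in the gas phase for the methyl member, -33.7 kcal/mol, is lower than that for the trimethylsilyl member, -26.1 kcal/mol. Finally, take one more look at the barriers: the barrier in electronic energy above the separated molecules at B3LYP-D3(BJ)/def2-SVP in the gas phase for the methyl member, 9.0 kcal/mol, is lower than that for the trimethylsilyl member, 11.0 kcal/mol.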